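How does the four-membered ring in this molecule come open, and how high is the climb?

Good question; let us take it one step at a time, from the structures forward. Begin at the reactant end of the path, with the ring still closed. The reaction as drawn is `CC(C)[C@@H:9]1[CH2:2][CH:1]=[N:5]1>>CC(C)/[CH:9]=[N:5]\[CH:1]=[CH2:2]`. On the left, four atoms make up the ring: C9, C2, C1 and N5. C9 carries the isopropyl group and one hydrogen, and it is a stereocentre. C2 is a methylene carbon joined to C9 and to C1. C1 and N5 share the one double bond of the ring, and N5 closes the ring by its single bond to C9. On the right there is no ring at all: an open chain runs from the isopropyl group through C9, N5 and C1 to C2, now a terminal methylene carbon.

As drawn, from left to right, this step is a four-electron ring opening of a 1-azetine.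

Now compare the two drawings bond by bond. C2-C9 breaks, and it is the only bond that is lost outright. C2-C1 rises to a double bond. N5-C9 rises to a double bond. C1-N5 drops to a single bond. So four bonds are involved, all of them in the ring, and no atom leaves or joins the molecule. C9 keeps its isopropyl group on both sides.

To follow this with numbers we need two conventions. The level is B3LYP-D3(BJ)/def2-SVP in the gas phase and the energies are given in electronic energy, unless something else is named; a barrier is counted from the minimum at the reactant end of the path. The bond orders are of Wiberg's kind, in the IAO basis and the charges are IAO charges.

The bond to watch is C2-C9, the one that breaks, and we look at it at two points of the path. 4% into the stretch of the path in which the bonds change, the electronic energy at B3LYP-D3(BJ)/def2-SVP in the gas phase stands at 15.5 kcal/mol above the minimum at the reactant end of the path; C2-C9 is 1.79 Å long (bond order 0.92).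

Now your own question comes up, in parts. Where does the transition state lie? The transition state comes at 44% of the stretch of the path in which the bonds change. And how high is it? The calculation finds a barrier in electronic energy above the minimum at the reactant end of the path at B3LYP-D3(BJ)/def2-SVP in the gas phase that comes to 37.3 kcal/mol. Right beside it stands a barrier in electronic energy above the minimum at the reactant end of the path at ωB97M-V/def2-TZVP//B3LYP-D3(BJ)/def2-SVP in the gas phase that comes to 40.2 kcal/mol.

How far have the bond changes come at that saddle point? Judged by how far the bond changes have come, the transition state is central. At which place in the stretch is C2-C9 midway through its change? C2-C9 is half changed at 46% of the stretch of the path in which the bonds change. Does the path divide into separate stages? The path runs in one stage.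

Then back to C2-C9 for the second point, reading its length and bond order once more. 49% into the stretch of the path in which the bonds change, the electronic energy at B3LYP-D3(BJ)/def2-SVP in the gas phase stands at 36.8 kcal/mol above the minimum at the reactant end of the path; C2-C9 is 2.20 Å long (bond order 0.48). The point at 49% of that stretch is not the path's end: its energy stands 42.5 kcal/mol above the minimum at the product end of the path. The calculation gives a -5.7 kcal/mol reaction energy in electronic energy between the minima at the two ends of the path at B3LYP-D3(BJ)/def2-SVP in the gas phase.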